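`C=C[N:5]=[N+:3]=[N-:6].C[C:9]1=[C:1](C)C(=O)OC1=O>>C=C[N:5]1[N:3]=[N:6][C@:1]2(C)C(=O)OC(=O)[C@:9]12C`

`C[N:5]=[N+:3]=[N-:6].C[C:9]1=[C:1](C)C(=O)OC1=O>>C[N:5]1[N:3]=[N:6][C@:1]2(C)C(=O)OC(=O)[C@:9]12C`

As drawn, from left to right, either reaction is a 1,3-dipolar cycloaddition of an azide to an alkene.

Same in both: the alkene partner, a five-membered cyclic anhydride whose ring holds C1, C9, two carbonyl carbons and one ring oxygen. C1 and C9 are joined by the ring's carbon-carbon double bond, and each carries a methyl group. Same too is the azide chain: N5, N3 and N6 in a row, with a formal plus charge on the central N3 and a formal minus charge on the terminal N6. Two bonds form in both the vinyl member and the methyl member: N5-C9 and N6-C1. Nothing breaks as drawn. C9-C1 drops to a single bond, and N5-N3 drops to a single bond. The one group that changes sits on N5: the vinyl member has a vinyl group there, the methyl member a methyl group. N5 gains a bond, so the changed group stands directly on a reacting atom. Each product is bicyclic: a new five-membered ring of N5, N3, N6, C1 and C9, with a double bond between N3 and N6, shares C9-C1 with the anhydride ring. No formal charges remain. C1 and C9 keep their methyl groups and are both stereocentres as drawn.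

The zero of both barriers is the separated molecules; the level and the medium stay the same throughout: B3LYP-D3(BJ)/def2-SVP, in the gas phase; a gap is called only where it is larger than 1.0 kcal/mol; no structure is optimised anew for the other kind of energy: geometries and harmonic frequencies are those of B3LYP-D3(BJ)/def2-SVP; for the free energies every molecule counts as an ideal gas at 1 atm and 298.15 K; from two separated molecules a barrier in free energy also counts the free motion that is lost when the two move as one at the saddle point, which the electronic energy leaves out.

In electronic energy one finds a barrier of 14.0 kcal/mol for the vinyl member and of 11.9 kcal/mol for the methyl member: the two lie 2.1 kcal/mol apart, and the methyl member has the lower barrier.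

In free energy the calculation gives 27.9 kcal/mol for the vinyl member and 26.3 kcal/mol for the methyl member; the methyl member's is the lower by 1.6 kcal/mol.

With the change of the kind of energy the vinyl member's barrier moves by +13.9 kcal/mol and the methyl member's by +14.4 kcal/mol; the gap between the two, counted as the methyl member's barrier less the vinyl member's, changes from -2.1 kcal/mol to -1.6 kcal/mol, by 0.5 kcal/mol.

Taking the counted pairs of the class together, 490 pairs of 505 reactions, by size, the median move is 13.8 kcal/mol for a barrier and 0.5 kcal/mol for a gap, and eight gaps of ten move by 1.0 kcal/mol or less; 278 of the pairs have a gap that is called in electronic energy: in free energy the order is kept in 222 of these, turned round in none and too close to call in 56; this pair is one of those counted.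

As for a further pair of this class, what the gap is in electronic energy serves as the estimate in free energy, and eight of ten stay within 1.0 kcal/mol of that; a single barrier is another matter: its median move, 13.8 kcal/mol, is at least twice the gap's, 0.5 kcal/mol; the 1.0 kcal/mol comes from the spread of the gaps' moves and says nothing of the error of the harmonic treatment.

For this pair the gap's move is 0.5 kcal/mol: within the 1.0 kcal/mol that covers eight cases of ten; the methyl member has the lower barrier in electronic energy and in free energy alike: the order holds.

How often such an estimate holds was counted on some computed cases of the class; for further cases it may hold less often.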